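Which groups stand on the reacting atoms in `C/[N:7]=[N+:4](\C)[N-:8]C(=O)C(F)(F)F.CO[C:6]#[CH:2]>>CO[C:6]1=[CH:2][N:8](C(=O)C(F)(F)F)[N:4](C)[N:7]1C`? N7 carries a methyl group, and N8 carries a trifluoroacetyl group, bonded through its carbonyl carbon. N4, the nitrogen between them, carries a methyl group of its own. In the other molecule, C6 carries a methoxy group through its oxygen, and C2 carries a single hydrogen at the end of the alkyne.

As drawn, from left to right, this step is a 1,3-dipolar cycloaddition of an azimine to an alkyne.

How are the three nitrogens of the azimine drawn? They form an open chain of N7, N4 and N8. N7 is double-bonded to N4, N4 bears a formal positive charge, and N8 bears a formal negative charge. The whole molecule is neutral.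

Which end of the azimine meets which end of the alkyne? Two bonds form. N7-C6 joins the methyl-bearing end of the chain to the methoxy-bearing carbon, and N8-C2 joins the acylated end to the carbon with the hydrogen. N7-N4 drops to a single bond. C6-C2 drops to a double bond.

What does the product look like? It is `CO[C:6]1=[CH:2][N:8](C(=O)C(F)(F)F)[N:4](C)[N:7]1C`, with a ring of C6, C2, N8, N4 and N7. No atom in it bears a formal charge. At the saddle point the reacting atoms form a ring of five atoms.

The barriers told here are electronic energies, all at B3LYP-D3(BJ)/def2-SVP; a solvent model enters by single points alone, on the geometries optimised in the gas phase; a barrier is counted from the separated molecules.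

This step's barrier stands at 4.9 kcal/mol in the gas phase and at 10.9 kcal/mol in a conductor-like polarizable continuum model of acetonitrile; that makes a shift of +6.0 kcal/mol.

Among the steps counted for the class, 406 in all, the same change of medium shifts the barrier by +3.6 kcal/mol in the median, and by +1.4 kcal/mol to +5.9 kcal/mol in eight of ten; this step, itself counted, lies above that span.

When a further step of the class is taken up, the estimate of the barrier in the conductor-like model of acetonitrile is the value in the gas phase plus 3.6 kcal/mol, in most cases within 2.3 kcal/mol (so far does the span reach from its median); the margin is as wide as the shift scatters in the class and says nothing of a model's accuracy; with 2.3 kcal/mol of margin on 3.6 kcal/mol, eight cases of ten share the sign of the shift, while its size runs from +1.4 kcal/mol to +5.9 kcal/mol.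

On the present step 4.9 kcal/mol plus 3.6 kcal/mol comes out at 8.5 kcal/mol; in the conductor-like model of acetonitrile the calculation finds 10.9 kcal/mol, and that leaves 2.4 kcal/mol, outside the margin; with nothing added the gap would be 6.0 kcal/mol.

How often such an estimate holds was counted on some computed cases of the class; for further cases it may hold less often.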